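Look at the two molecules before you think about any energy. The diene `[CH2:6]=[CH:8]/[CH:2]=[CH:4]/C` carries a methyl group on C4, while its other end, C6, is a plain methylene end. Between them lie C2 and C8. The partner `O=C1C=CC(=O)[C:3](Cl)=[CH:9]1` is a six-membered ring with two carbonyl groups. Its reacting double bond is C9-C3. What sits on those two atoms? C3 bears the chlorine, C9 bears a hydrogen, and each of them is joined to a carbonyl carbon.

Now read the product, `C[C@@H:4]1[CH:2]=[CH:8][CH2:6][C@@H:9]2C(=O)C=CC(=O)[C@:3]12Cl`. Which bonds are new? C6-C9 forms and C4-C3 forms, so the methyl-bearing carbon ends up joined to the chlorine-bearing carbon. C6-C8 drops to a single bond, C2-C4 drops to a single bond, and C9-C3 drops to a single bond. C8-C2 rises to a double bond. At the saddle point the reacting atoms form a ring of six atoms, and the approach is endo. The saddle point and the minima on both sides were optimised at B3LYP-D3(BJ)/def2-SVP in the gas phase; each other level is a single point on those geometries.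

What is open, then? How high is the barrier at the level of the geometries? What do the two other levels give for the same saddle point? And by how much does each differ from the geometry's own level?

You need a convention before any energy: what follows is electronic energy at B3LYP-D3(BJ)/def2-SVP in the gas phase wherever nothing else is named, with each barrier counted from the separated molecules.

Take the barriers, one level after another. The geometry's own level yields a barrier of 2.8 kcal/mol in electronic energy above the separated molecules at B3LYP-D3(BJ)/def2-SVP in the gas phase. Next in the row you find a barrier of 10.6 kcal/mol in electronic energy above the separated molecules at M06-2X/def2-TZVP//B3LYP-D3(BJ)/def2-SVP in the gas phase. The third calculation returns a barrier of 11.3 kcal/mol in electronic energy above the separated molecules at ωB97M-V/def2-TZVP//B3LYP-D3(BJ)/def2-SVP in the gas phase.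

How about the energy of the whole step? For the geometry's own level the answer is a reaction energy of -40.3 kcal/mol in electronic energy between the separate, relaxed molecules of the two sides at B3LYP-D3(BJ)/def2-SVP in the gas phase. The second level has a reaction energy of -38.5 kcal/mol in electronic energy between the separate, relaxed molecules of the two sides at M06-2X/def2-TZVP//B3LYP-D3(BJ)/def2-SVP in the gas phase. The third has a reaction energy of -41.9 kcal/mol in electronic energy between the separate, relaxed molecules of the two sides at ωB97M-V/def2-TZVP//B3LYP-D3(BJ)/def2-SVP in the gas phase.

Now the shifts of the barrier, in the same order of levels. Set against B3LYP-D3(BJ)/def2-SVP, M06-2X/def2-TZVP//B3LYP-D3(BJ)/def2-SVP raises the barrier, counted from the separated molecules, by 7.8 kcal/mol, both in electronic energy in the gas phase. Set against B3LYP-D3(BJ)/def2-SVP, ωB97M-V/def2-TZVP//B3LYP-D3(BJ)/def2-SVP raises the barrier, counted from the separated molecules, by 8.5 kcal/mol, both in electronic energy in the gas phase.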